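Let us start with what is drawn on the board, `CC(C)O[C@@H:9]([O:5][CH:7]=[CH2:6])[CH:2]=[CH2:3]`. C9 carries two oxygens: the isopropoxy oxygen and O5, which leads on to the vinyl group C7 and C6. C9 also carries the vinyl group C2 and C3. The ends C6 and C3 are plain methylene carbons. Going to `CC(C)O/[CH:9]=[CH:2]/[CH2:3][CH2:6][CH:7]=[O:5]`, C6-C3 forms and O5-C9 breaks. C7-O5 rises to a double bond, giving the aldehyde, and C9-C2 rises to a double bond. C6-C7 drops to a single bond, and C2-C3 drops to a single bond. The six reacting atoms form a ring at the transition state, and the shape we look at is the boat.

What would one say without a computer? The forecaster reasoned that a boat should lie above the chair of an open chain like this one. It thought that positive character would build up on C9, and that the lone pairs of the isopropoxy oxygen would ease the climb. The forecaster assumed that nothing would hinder the unsubstituted end C6. For the reaction energy, the forecaster argued that trading a carbon-carbon double bond for a carbonyl group should release energy, and that the new enol ether would roughly make up for the vinyl ether lost. It reasoned that the stabilisation of the acetal would be given up, which should trim the release a little.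

Now we need energies, and a convention for them: the level is ωB97M-V/def2-TZVP//B3LYP-D3(BJ)/def2-SVP in the gas phase and the energies are given in electronic energy, unless something else is named; a barrier is counted from the reactant at its lowest located minimum. For this boat saddle point we get a 31.3 kcal/mol barrier in electronic energy above the reactant at its lowest located minimum at ωB97M-V/def2-TZVP//B3LYP-D3(BJ)/def2-SVP in the gas phase. On the height of the climb, the blind forecast of 31.0 kcal/mol for the barrier in electronic energy above the reactant at its lowest located minimum at ωB97M-V/def2-TZVP//B3LYP-D3(BJ)/def2-SVP in the gas phase was 0.3 kcal/mol too low, which counts as a hit. The blind forecast of -17.0 kcal/mol for the reaction energy in electronic energy between the separate, relaxed molecules of the two sides at ωB97M-V/def2-TZVP//B3LYP-D3(BJ)/def2-SVP in the gas phase was 0.7 kcal/mol too low, which counts as a hit.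

We change the kind of energy next. With vibrations at rest counted in, we write a 29.9 kcal/mol barrier in electronic energy with zero-point energy above the reactant at its lowest located minimum at ωB97M-V/def2-TZVP//B3LYP-D3(BJ)/def2-SVP in the gas phase. The thermal step after that leaves a 29.6 kcal/mol barrier in enthalpy above the reactant at its lowest located minimum at ωB97M-V/def2-TZVP//B3LYP-D3(BJ)/def2-SVP in the gas phase. Then comes a 30.7 kcal/mol barrier in free energy (harmonic, 1 atm) above the reactant at its lowest located minimum at ωB97M-V/def2-TZVP//B3LYP-D3(BJ)/def2-SVP in the gas phase. The treatment after Grimme gives each vibration an entropy between that of a harmonic oscillator and that of a free rotor, closer to the rotor the softer the vibration, while zero-point energy and enthalpy stay harmonic. With it the board shows a 30.3 kcal/mol barrier in free energy (low modes after Grimme, 1 atm) above the reactant at its lowest located minimum at ωB97M-V/def2-TZVP//B3LYP-D3(BJ)/def2-SVP in the gas phase. Changing the standard state, we find a 30.3 kcal/mol barrier in free energy (low modes after Grimme, 1 M) above the reactant at its lowest located minimum at ωB97M-V/def2-TZVP//B3LYP-D3(BJ)/def2-SVP in the gas phase.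

Next we keep the geometries and swap the level: the barrier in electronic energy above the reactant at its lowest located minimum in the gas phase, always with the saddle point and the minima on both sides as optimised at B3LYP-D3(BJ)/def2-SVP, comes to 23.5 kcal/mol at B3LYP-D3(BJ)/def2-SVP, 22.1 kcal/mol at B3LYP-D3(BJ)/def2-TZVP, 33.7 kcal/mol at M06-2X/6-31G(d), 31.5 kcal/mol at ωB97X-D/def2-SVP and 31.3 kcal/mol at ωB97M-V/def2-TZVP. Against the geometry's own level, in electronic energy in the gas phase, the change from B3LYP-D3(BJ)/def2-SVP to M06-2X/6-31G(d)//B3LYP-D3(BJ)/def2-SVP raises the barrier, counted from the reactant at its lowest located minimum, by 10.2 kcal/mol. Likewise, in electronic energy in the gas phase, the change from B3LYP-D3(BJ)/def2-SVP to ωB97X-D/def2-SVP//B3LYP-D3(BJ)/def2-SVP raises the barrier, counted from the reactant at its lowest located minimum, by 8.0 kcal/mol.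

The media come at the end. Going from the gas phase to the SMD (solvation model based on density) continuum model of toluene at B3LYP-D3(BJ)/def2-SVP, in electronic energy, moves the barrier, counted from the reactant at its lowest located minimum, by 1.0 kcal/mol, which counts as about the same. Going from the gas phase to the SMD (solvation model based on density) continuum model of acetonitrile at B3LYP-D3(BJ)/def2-SVP, in electronic energy, lowers the barrier, counted from the reactant at its lowest located minimum, by 1.4 kcal/mol.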